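`CCOC/[C:8]([CH2:4]OCC)=[O+:3]/[O-:9]`

Look at the bonds in this step: H4-O9 has to form and H4-C4 has to break. Here is the reaction as drawn, with the reacting atoms labelled: `CCOC/[C:8]([CH2:4]OCC)=[O+:3]/[O-:9]>>CCOC/[C:8](=[CH:4]\OCC)[O:3][OH:9]`. As drawn, from left to right, this step is a 1,4-shift of a hydrogen from the syn alkyl group of a carbonyl oxide to its end oxygen.

Now read the drawing with me, atom by atom. On the left, C8 is joined to O3 by a double bond, and O3 carries the positive formal charge. O9 is joined to O3 and carries the negative formal charge. C4 stands next to C8. It bears an ethoxy group and two hydrogens, and one of those is H4. The other group on C8 is a methylene with a second ethoxy group on it. Count along the chain from C4 through C8 and O3 to O9, and you have four atoms, with H4 starting on one end and arriving on the other.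

On the right, O9 holds the former H4, and the formal charges are gone. C8, O3, O9 and H4 now form a chain of single bonds. C4 keeps its ethoxy group and its other hydrogen. Reading the two drawings side by side, C4-C8 rises to a double bond and C8-O3 drops to a single bond. Neither ethoxy group takes part in the drawn change.

Before we walk along the path, one convention: barriers are counted from the minimum at the reactant end of the path; unless something else is named they are given in electronic energy, in the gas phase, at B3LYP-D3(BJ)/def2-SVP. By bond order is meant the Wiberg bond order in the IAO basis.

Look at H4 and its two partners, C4 and O9. At 7% of the stretch of the path in which the bonds change the electronic energy at B3LYP-D3(BJ)/def2-SVP in the gas phase is 6.1 kcal/mol above the minimum at the reactant end of the path, with H4-O9 at 1.88 Å (bond order 0.08), H4-C4 at 1.12 Å (0.83).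

Where does the transition state lie? The transition state lies at 39% of the stretch of the path in which the bonds change.

How far have the bond changes come there? Judged by how far the bond changes have come at the transition state, 43% on average (under 40% early, over 60% late), the transition state is central; the per cent of the stretch says where it lies on the way, which is another measure. The path has a single stage.

How high is the climb? It comes out as a barrier of 15.7 kcal/mol in electronic energy above the minimum at the reactant end of the path at B3LYP-D3(BJ)/def2-SVP in the gas phase. Beside it stands a barrier of 16.0 kcal/mol in electronic energy above the minimum at the reactant end of the path at ωB97M-V/def2-TZVP//B3LYP-D3(BJ)/def2-SVP in the gas phase.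

Now turn to O9 and C4 once more. At 78% of the stretch of the path in which the bonds change the electronic energy at B3LYP-D3(BJ)/def2-SVP in the gas phase is 3.9 kcal/mol below the minimum at the reactant end of the path, with H4-O9 at 0.99 Å (bond order 0.77), H4-C4 at 1.83 Å (0.08). The point at 78% of that stretch is not the path's end: its energy stands 13.7 kcal/mol above the minimum at the product end of the path. The calculation gives a reaction energy in electronic energy between the minima at the two ends of the path at B3LYP-D3(BJ)/def2-SVP in the gas phase that comes to -17.6 kcal/mol.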